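`[O:5]=[CH2:7].CC(C)(C)/[C:9](=[N:3]/[H])[NH:6]C`

C9 carries a tert-butyl group, a double bond to N3 and a single bond to N6. N3 bears one hydrogen, H3, and N6 bears a methyl group and a hydrogen of its own. The second molecule has O5 double-bonded to C7, a methylene end. As drawn, the step is `[O:5]=[CH2:7].CC(C)(C)/[C:9](=[N:3]/[H])[NH:6]C>>C[NH:6][O:5][CH3:7].CC(C)(C)[C:9]#[N:3]`.

Two bonds form, C7-H3 and N6-O5, and two break, N3-H3 and C9-N6. C9-N3 rises to a triple bond and C7-O5 drops to a single bond. The atoms C7, H3, N3, C9, N6 and O5 make up a ring of six atoms at the transition state.

What should such a step cost? The forecaster reasoned that the new nitrogen-oxygen single bond would be weak. It argued that the C9-N6 bond would be strong and costly to lose. It judged that the triple bond gained would not repay the lost carbonyl double bond. The forecaster concluded that so poor a step should have a late transition state, and that its barrier above the complex should reflect that cost.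

In which order should the bonds move? The forecaster expected the shift of H3 from N3 to C7 to run ahead. It thought that C7 would readily accept the hydrogen with N6 still bound to C9. It pictured N6-O5 forming and C9-N6 breaking in a second phase beyond the saddle. That would give two recognizable stages through one transition state.

Now the path itself. What follows is electronic energy at B3LYP-D3(BJ)/def2-SVP in the gas phase wherever nothing else is named, with each barrier counted from the complex of the two partners. The bond orders are of Wiberg's kind, in the IAO basis.

Where does the transition state lie? The transition state lies at 36% of the stretch of the path in which the bonds change. The blind forecast that the transition state would be late holds: judged by how far the bond changes have come at the transition state, 62% on average (under 40% early, over 60% late), the transition state is late; the per cent of the stretch says where it lies on the way, which is another measure.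

How high does it stand? The climb comes out as a 97.3 kcal/mol barrier in electronic energy above the complex of the two partners at ωB97M-V/def2-TZVP//B3LYP-D3(BJ)/def2-SVP in the gas phase. Beside it stands a 90.9 kcal/mol barrier in electronic energy above the complex of the two partners at B3LYP-D3(BJ)/def2-SVP in the gas phase. The blind forecast of 58.0 kcal/mol for the barrier in electronic energy above the complex of the two partners at B3LYP-D3(BJ)/def2-SVP in the gas phase lies 32.9 kcal/mol under the calculated value.

The bonds to watch are C7-H3, N6-O5, N3-H3 and C9-N6. At 49% of the stretch of the path in which the bonds change the electronic energy at B3LYP-D3(BJ)/def2-SVP in the gas phase is 85.2 kcal/mol above the complex of the two partners, with C7-H3 at 1.11 Å (bond order 0.85), N6-O5 at 1.58 Å (0.87), N3-H3 at 1.79 Å (0.09), C9-N6 at 1.60 Å (0.67).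

Do the bonds change together or one after the other? The blind forecast that the path would run in two stages does not hold: along the path the bonds change in one stage. As for the sequence, the forecast that C7-H3 would change before C9-N6 along the path holds: along the path C7-H3 changes before C9-N6. Along the path C9-N6 lags behind N6-O5. C7-H3 is half changed at 23% of the stretch of the path in which the bonds change, and C9-N6 is half changed at 53% of that stretch.

The next bond to ask about is C9-N6. At 99% of the stretch of the path in which the bonds change the electronic energy at B3LYP-D3(BJ)/def2-SVP in the gas phase is 60.5 kcal/mol above the complex of the two partners, with C7-H3 at 1.09 Å (bond order 0.92), N6-O5 at 1.43 Å (0.96), N3-H3 at 2.05 Å (0.03), C9-N6 at 2.14 Å (0.17). At 99% of that stretch the path is not yet at its end: the energy there lies 23.7 kcal/mol above the minimum at the product end of the path. The calculation gives a reaction energy in electronic energy between the minima at the two ends of the path at B3LYP-D3(BJ)/def2-SVP in the gas phase that comes to 36.8 kcal/mol.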